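In `C/[CH:3]=[N+:7]1\CCC(=O)[N-:4]1`, C3 carries a methyl group and one hydrogen and is double-bonded to N7, the ring nitrogen with the formal positive charge. N7 is bonded directly to N4, the atom with the formal negative charge, and N4 is also bonded to the carbonyl carbon of the five-membered ring. In the partner `N#CC[N:5]=[CH2:2]`, C2 is a methylene end, double-bonded to N5, and N5 carries the cyanomethyl group.

As drawn, the step reads `C/[CH:3]=[N+:7]1\CCC(=O)[N-:4]1.N#CC[N:5]=[CH2:2]>>C[C@H:3]1[N:7]2CCC(=O)[N:4]2[N:5](CC#N)[CH2:2]1`. Two bonds form, C3-C2 and N4-N5. C3-N7 drops to a single bond, and C2-N5 drops to a single bond. The product carries no formal charges and has two five-membered rings that share N4 and N7, with the methyl group on C3, the cyanomethyl group on N5 and the carbonyl carbon on N4. As drawn, from left to right, this step is a 1,3-dipolar cycloaddition of an azomethine imine to an imine. This way round is one of two ways in which these two partners could add; calculation alone does not settle which way such partners take in an experiment.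

The saddle point discussed here is the exo one, and it was optimised at B3LYP-D3(BJ)/def2-SVP, as were the minima on both sides. Two questions are open. How high is the barrier at the level of these geometries, and what values do two other levels give as single points on them? For the energies, here the level is B3LYP-D3(BJ)/def2-SVP in the gas phase, energies are told in electronic energy and a barrier is measured from the separated molecules, save where something else is named.

The calculation finds a 4.3 kcal/mol barrier at B3LYP-D3(BJ)/def2-SVP in the gas phase, in electronic energy, above the separated molecules. A single point at a second level yields a 4.3 kcal/mol barrier at B3LYP-D3(BJ)/6-31G(d)//B3LYP-D3(BJ)/def2-SVP in the gas phase, in electronic energy, above the separated molecules. The third level, also applied as a single point, yields a 10.4 kcal/mol barrier at B3LYP-D3(BJ)/def2-TZVP//B3LYP-D3(BJ)/def2-SVP in the gas phase, in electronic energy, above the separated molecules.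

What energy separates the two sides of the step? The optimised structures give a -17.4 kcal/mol reaction energy at B3LYP-D3(BJ)/def2-SVP in the gas phase, in electronic energy, between the separate, relaxed molecules of the two sides. The second level assigns a -14.5 kcal/mol reaction energy at B3LYP-D3(BJ)/6-31G(d)//B3LYP-D3(BJ)/def2-SVP in the gas phase, in electronic energy, between the separate, relaxed molecules of the two sides. The third level assigns a -8.3 kcal/mol reaction energy at B3LYP-D3(BJ)/def2-TZVP//B3LYP-D3(BJ)/def2-SVP in the gas phase, in electronic energy, between the separate, relaxed molecules of the two sides.

How far does each single-point barrier lie from the barrier at the level of the geometries? From B3LYP-D3(BJ)/def2-SVP to B3LYP-D3(BJ)/6-31G(d)//B3LYP-D3(BJ)/def2-SVP the barrier, counted from the separated molecules, moves by 0.0 kcal/mol: the two values count as about the same; both barriers are in electronic energy in the gas phase. For the remaining level, with B3LYP-D3(BJ)/def2-SVP as the reference, B3LYP-D3(BJ)/def2-TZVP//B3LYP-D3(BJ)/def2-SVP gives a barrier, counted from the separated molecules, that is 6.1 kcal/mol higher, in electronic energy in the gas phase.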